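I start with the drawing. The methoxy member is `CO[C:2]1=[CH:9][C@@H:3]2[C:11](=O)[O:10][C@H:8]1[C:5](C)=[CH:6]2`. The phenyl member is `C[C:5]1=[CH:6][C@H:3]2[C:11](=O)[O:10][C@@H:8]1[C:2](c1ccccc1)=[CH:9]2`. Both have the same bridged lactone skeleton, and C5 carries a methyl group in both. One position differs: the group on C2. C2 has a double bond to C9. C2 is also bonded to C8, and C8 holds the lactone oxygen O10. The group therefore sits next to a reacting atom and not on one.

Now the reaction, drawn for the methoxy member: `CO[C:2]1=[CH:9][C@@H:3]2[C:11](=O)[O:10][C@H:8]1[C:5](C)=[CH:6]2>>CO[c:2]1[cH:9][cH:3][cH:6][c:5](C)[cH:8]1.O=[C:11]=[O:10]`. Two bonds break, C3-C11 and C8-O10. Carbon dioxide leaves. The six carbons left behind form a benzene ring. C2 belongs to neither breaking bond.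

What would one expect from these structures? The forecaster reasoned that C8 would take on positive character as the oxygen departs. That charge should be relieved through the double bond between C2 and C9. A methoxy group on C2 was thought to donate strongly into that double bond. The phenyl group would donate less, and it would lose part of its conjugation by twisting. The forecaster thought donation would count for less at the central position of the allylic array than at its terminus. The forecaster concluded that the methoxy member would have the lower barrier, and it guessed a size for the gap.

Barriers are counted from the minimum at the reactant end of the path; unless something else is named they are given in electronic energy, in the gas phase, at ωB97M-V/def2-TZVP//B3LYP-D3(BJ)/def2-SVP. Concerning the order of the two members, the blind forecast that the methoxy member would have the lower barrier does not hold: the barrier in electronic energy above the minimum at the reactant end of the path at ωB97M-V/def2-TZVP//B3LYP-D3(BJ)/def2-SVP in the gas phase for the phenyl member, 20.3 kcal/mol, is lower than that for the methoxy member, 22.3 kcal/mol. The blind forecast of 1.5 kcal/mol for the gap by which the methoxy member would lie below the other, both barriers taken in electronic energy above the minimum at the reactant end of the path at ωB97M-V/def2-TZVP//B3LYP-D3(BJ)/def2-SVP in the gas phase, came out 3.5 kcal/mol too large. Stated member against member, the barrier in electronic energy above the minimum at the reactant end of the path at ωB97M-V/def2-TZVP//B3LYP-D3(BJ)/def2-SVP in the gas phase of the methoxy member lies 2.0 kcal/mol above that of the phenyl member.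

Now I go to the transition states, one member at a time. Bond orders are Wiberg bond orders in the IAO basis, at B3LYP-D3(BJ)/def2-SVP. The change sits on C2, next to C8. The bond I ask about is C8-O10. I set it beside C3-C11. C8-O10 is further along than C3-C11 at the transition state of the phenyl member. I check the same two bonds in the methoxy member. At the transition state of the methoxy member, C3-C11 is less advanced than C8-O10.

Next I compare distances, shares of bond change and synchronicity across the pair. The two members are about the same in the C3-C11 distance, the C8-O10 distance, the mean share of their change in bond order that the two breaking bonds have made and the synchronicity, all at the transition state. Where does each saddle point sit along its path? The transition state is early in both members.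

Then I go to the end of the step, where carbon dioxide has left. The reaction energy in electronic energy between the minima at the two ends of the path at ωB97M-V/def2-TZVP//B3LYP-D3(BJ)/def2-SVP in the gas phase for the methoxy member, -44.7 kcal/mol, is higher than that for the phenyl member, -45.9 kcal/mol.

One more pair of barriers remains. Its first entry is a barrier of 15.9 kcal/mol in electronic energy above the minimum at the reactant end of the path at B3LYP-D3(BJ)/def2-SVP in the gas phase for the phenyl member. Its second is a barrier of 17.2 kcal/mol in electronic energy above the minimum at the reactant end of the path at B3LYP-D3(BJ)/def2-SVP in the gas phase for the methoxy member.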